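`C[C:3](=[O:2])[C:5](c1ccco1)=[C:8]=[O:4].C[C:1]#[C:9]C`

Let us start with what stands on the board. C3 carries a methyl group and the carbonyl oxygen O2. Its neighbour C5 carries a furan ring, and C8 is the central ketene carbon with O4 on it. On the alkyne, C1 and C9 each bear a methyl group. We write the whole step out: `C[C:3](=[O:2])[C:5](c1ccco1)=[C:8]=[O:4].C[C:1]#[C:9]C>>C[c:3]1[o:2][c:1](C)[c:9](C)[c:8](=[O:4])[c:5]1-c1ccco1`. As drawn, from left to right, this step is a [4+2] cycloaddition of an alpha-oxoketene with an alkyne to a 4H-pyran-4-one. Two bonds form, O2-C1 and C8-C9. The product as drawn has a six-membered ring, with O4 on C8 as its carbonyl oxygen.

What can we say from these structures alone? The forecaster reasoned that the furan ring on C5 would donate into the ketene and make C8 somewhat less electrophilic. It thought that the two methyl groups would help the alkyne as a mild donor. It also reasoned that an internal alkyne should be a sluggish partner that must pay for bending its triple bond. On the far side of the barrier, the forecaster expected a strongly favourable reaction energy. It reasoned that two strong new bonds would replace the alkyne pi bond and the cumulated pi bond of the ketene. It thought that a high-energy ketene would be used up, and that the new ring would gain some conjugative stabilisation.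

How high is the climb from the complex? We agree on one thing first: energies are given in electronic energy at ωB97M-V/def2-TZVP//B3LYP-D3(BJ)/def2-SVP in the gas phase, unless something else is named, and a barrier is counted from the complex of the two partners. The calculation arrives at a barrier in electronic energy above the complex of the two partners at ωB97M-V/def2-TZVP//B3LYP-D3(BJ)/def2-SVP in the gas phase that comes to 26.6 kcal/mol. The blind forecast of 27.0 kcal/mol for the barrier in electronic energy above the complex of the two partners at ωB97M-V/def2-TZVP//B3LYP-D3(BJ)/def2-SVP in the gas phase lies 0.4 kcal/mol over the calculated value and counts as a hit.

Now we walk through the kinds of energy, starting from that bare electronic figure. With zero-point energy on the board, we have a barrier in electronic energy with zero-point energy above the complex of the two partners at ωB97M-V/def2-TZVP//B3LYP-D3(BJ)/def2-SVP in the gas phase that comes to 26.7 kcal/mol. Going from electronic energy to electronic energy with zero-point energy at B3LYP-D3(BJ)/def2-SVP in the gas phase moves the barrier, counted from the complex of the two partners, by 0.1 kcal/mol, which counts as about the same.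

The enthalpy of activation is the heat taken up at constant pressure in going from the starting point to the saddle point, with zero-point and thermal energy counted in. For this quantity we write down a barrier in enthalpy above the complex of the two partners at ωB97M-V/def2-TZVP//B3LYP-D3(BJ)/def2-SVP in the gas phase that comes to 25.5 kcal/mol. Going from electronic energy to enthalpy at B3LYP-D3(BJ)/def2-SVP in the gas phase lowers the barrier, counted from the complex of the two partners, by 1.1 kcal/mol.

Free energy is next, and we begin with the harmonic treatment, which gives a barrier in free energy (harmonic, 1 atm) above the complex of the two partners at ωB97M-V/def2-TZVP//B3LYP-D3(BJ)/def2-SVP in the gas phase that comes to 29.2 kcal/mol. Going from electronic energy to free energy (harmonic, 1 atm) at B3LYP-D3(BJ)/def2-SVP in the gas phase raises the barrier, counted from the complex of the two partners, by 2.6 kcal/mol. We then treat the low modes after Grimme and find a barrier in free energy (low modes after Grimme, 1 atm) above the complex of the two partners at ωB97M-V/def2-TZVP//B3LYP-D3(BJ)/def2-SVP in the gas phase that comes to 28.2 kcal/mol. Going from electronic energy to free energy (low modes after Grimme, 1 atm) at B3LYP-D3(BJ)/def2-SVP in the gas phase raises the barrier, counted from the complex of the two partners, by 1.6 kcal/mol.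

Now we change the standard state. The harmonic treatment shows a barrier in free energy (harmonic, 1 M) above the complex of the two partners at ωB97M-V/def2-TZVP//B3LYP-D3(BJ)/def2-SVP in the gas phase that comes to 29.2 kcal/mol. The Grimme treatment shows a barrier in free energy (low modes after Grimme, 1 M) above the complex of the two partners at ωB97M-V/def2-TZVP//B3LYP-D3(BJ)/def2-SVP in the gas phase that comes to 28.2 kcal/mol.

Where does the step lead? The step shows a reaction energy of -58.0 kcal/mol in electronic energy between the minima at the two ends of the path at B3LYP-D3(BJ)/def2-SVP in the gas phase. It also shows a reaction energy of -51.6 kcal/mol in electronic energy between the minima at the two ends of the path at ωB97M-V/def2-TZVP//B3LYP-D3(BJ)/def2-SVP in the gas phase. The blind forecast of -57.0 kcal/mol for the reaction energy in electronic energy between the minima at the two ends of the path at ωB97M-V/def2-TZVP//B3LYP-D3(BJ)/def2-SVP in the gas phase lies 5.4 kcal/mol under the calculated value.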